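The forecaster saw the structures and the bonds that change, but no number of the calculation. The drawing gives no barrier and no distance at the transition state; these had to be reasoned out. The reaction as drawn is `C1CC1[N+:4](=[CH2:5])[O-:9].C[C:1]#[C:7]c1cccc(F)c1>>C[C:1]1=[C:7](c2cccc(F)c2)[O:9][N:4](C2CC2)[CH2:5]1`. As drawn, from left to right, this step is a 1,3-dipolar cycloaddition of a nitrone to an alkyne. Partner A is `[CH2:5]=[N+:4]([O-:9])C1CC1`, which bears N4, C5 and O9, and partner B is `C[C:1]#[C:7]c1cccc(F)c1`, which bears C1 and C7.

The structures show what has to happen. Two bonds form, C5-C1 and O9-C7. The triple bond between C1 and C7 becomes a double bond, and C5-N4 drops to a single bond. The drawn product holds a ring of five atoms: O9, N4, C5, C1 and C7. C1 carries the methyl group, C7 carries the fluorinated aryl ring, and N4 carries the cyclopropyl group. From there the questions are how high the barrier would be, how long the two forming bonds would stand at the transition state, and what that transition state would look like.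

The forecaster reasoned that this alkyne would cost more than a strained or activated alkene because its triple bond would carry no activation and the aryl conjugation would have to be partly broken. It thought that an internal alkyne with two substituents would add some resistance. It reasoned that the distortion of both partners would enter the electronic energy. The forecaster judged the fluorine on the ring too remote to do much to the barrier. The forecaster concluded with one figure for the barrier in electronic energy.

For the geometry, the forecaster mistook C5 for the more nucleophilic terminus, which in a nitrone is the oxygen, and reasoned that C5 would be the more polarizable one. It argued that the attack of the oxygen would be offset by charge repulsion with the pi system. C5-C1 was thought to form ahead of O9-C7, and both were expected to remain long at the transition state. The forecaster pictured a central transition state, with both bonds still long and the triple bond only partly bent.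

Everything that follows concerns this one step. The computed saddle point has a single imaginary frequency of 395i cm-1, and the path has a single stage. The finished ring has a C5-C1 distance of 1.51 Å at the product end of the path. The optimised structure has a C5-C1 distance of 2.07 Å at the transition state. The forecast of 2.20 Å for C5-C1 was 0.13 Å too long, which counts as a hit. For the oxygen end, the finished ring has an O9-C7 distance of 1.38 Å at the product end of the path. The computed saddle point shows an O9-C7 distance of 2.28 Å at the transition state. The forecast of 2.35 Å for O9-C7 was 0.07 Å too long, which counts as a hit.

Distances alone leave open how far each bond has changed in character. For that question, bond orders are Wiberg bond orders in the IAO basis and charges are IAO charges, at B3LYP-D3(BJ)/def2-SVP. The two forming bonds show a C5-C1 bond order of 0.40 at the transition state and an O9-C7 bond order of 0.24. Among the bonds already present stand a C5-N4 bond order of 1.35, a C1-C7 bond order of 2.36 and an N4-O9 bond order of 1.26. Set against the whole path, C5-C1 has made 40% of its change in bond order, while O9-C7 has made 23% of its change in bond order. On average the two forming bonds stand at 32% of their change in bond order. The blind forecast that the transition state would be central does not hold: this is an early transition state.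

The motion across the saddle point can be divided in the same way. Of the stretching of the two forming bonds in the imaginary mode, C5-C1 makes up 80%. Across the pair of molecules, partner A has given up 0.04 e of charge at the transition state, and partner B has taken up 0.04 e of charge at the transition state. Of the two frontier pairings, the gap from the HOMO of partner A to the LUMO of partner B at B3LYP-D3(BJ)/def2-SVP, 5.0 eV, is smaller than the gap from the HOMO of partner B to the LUMO of partner A at B3LYP-D3(BJ)/def2-SVP, 5.7 eV.

The energy of the step remains. Energies are given in electronic energy at ωB97X-D/def2-TZVP//B3LYP-D3(BJ)/def2-SVP in the gas phase and a barrier is counted from the separated molecules, unless something else is named. The step as a whole carries a reaction energy of -46.6 kcal/mol in electronic energy between the separate, relaxed molecules of the two sides at ωB97X-D/def2-TZVP//B3LYP-D3(BJ)/def2-SVP in the gas phase. Bending the two molecules into their saddle-point shapes has its price: the electronic distortion energy of partner A at B3LYP-D3(BJ)/def2-SVP in the gas phase, 12.5 kcal/mol, and that of partner B, 12.0 kcal/mol, are about the same. Against that stands an electronic interaction energy of -14.8 kcal/mol between the two distorted partners at the transition state at B3LYP-D3(BJ)/def2-SVP in the gas phase. As to the height of the barrier, keeping the structures of the saddle point and of the minima on both sides as B3LYP-D3(BJ)/def2-SVP gave them, the barrier in electronic energy above the separated molecules in the gas phase is 9.6 kcal/mol at B3LYP-D3(BJ)/def2-SVP, 17.3 kcal/mol at B3LYP/6-31G(d), 17.0 kcal/mol at M06-2X/def2-TZVP, 15.2 kcal/mol at ωB97M-V/def2-TZVP and 16.7 kcal/mol at ωB97X-D/def2-TZVP. The blind forecast of 18.0 kcal/mol for the barrier in electronic energy above the separated molecules at ωB97X-D/def2-TZVP//B3LYP-D3(BJ)/def2-SVP in the gas phase was 1.3 kcal/mol too high, which counts as a hit.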